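I start from the drawing. `C1CC1[NH2+:6][BH3-:3].C[C@H](C(F)(F)F)[CH:4]=[O:5]>>C1CC1[NH:6][BH2:3].C[C@H](C(F)(F)F)[CH2:4][OH:5]`

One partner holds a three-membered carbon ring. That ring sits on N6. N6 also carries H6, a second hydrogen and B3, and it bears a formal plus charge. B3 bears a formal minus charge and carries H3 and two further hydrogens. On the other partner, C4 is the carbonyl carbon, double-bonded to O5. C4 carries one hydrogen. Its neighbouring carbon carries a methyl group and a trifluoromethyl group. That neighbour is a stereocentre, and none of its bonds changes.

Now the bonds. H3 goes from B3 to C4. H6 goes from N6 to O5. Both hydrogens leave the one partner and arrive on the other. Two bonds form, H6-O5 and H3-C4. Two break, H6-N6 and B3-H3. C4-O5 drops to a single bond. B3 stays bonded to N6 in `BNC1CC1`, and C4 stays bonded to O5 in `C[C@@H](CO)C(F)(F)F`. As drawn, from left to right, this step is a transfer of two hydrogens from an amine borane to a carbonyl group.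

I fix my terms. Unless something else is named, barriers are counted from the complex of the two partners and given in electronic energy, in the gas phase, at B3LYP-D3(BJ)/def2-SVP. The bond orders are of Wiberg's kind, in the IAO basis.

How high is the climb? The calculation gives a barrier of 9.0 kcal/mol in electronic energy above the complex of the two partners at B3LYP-D3(BJ)/def2-SVP in the gas phase. Beside it stands a barrier of 13.6 kcal/mol in electronic energy above the complex of the two partners at ωB97M-V/def2-TZVP//B3LYP-D3(BJ)/def2-SVP in the gas phase. The path has a single stage.

Where does the transition state lie? 42% of the stretch of the path in which the bonds change lies before the transition state. Judged by how far the bond changes have come at the transition state, 33% on average (under 40% early, over 60% late), the transition state is early; the per cent of the stretch says where it lies on the way, which is another measure.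

Which of the two new bonds has come further at the transition state? At the transition state, H6-O5 is less advanced than H3-C4. And which of the two breaking bonds has come further there? At the transition state, B3-H3 is further along than H6-N6.

I look at H6 and H3 now. Once 51% of the stretch of the path in which the bonds change lies behind, the electronic energy at B3LYP-D3(BJ)/def2-SVP in the gas phase has come to 7.0 kcal/mol above the complex of the two partners; H6-O5 measures 1.26 Å (bond order 0.41), H3-C4 measures 1.25 Å (0.60), H6-N6 measures 1.25 Å (0.48), B3-H3 measures 1.47 Å (0.35).

Do H6-O5 and H6-N6 change together or one after the other? Along the path H6-O5 and H6-N6 change together. H6-O5 has made half of its change by 52% of the stretch of the path in which the bonds change, and H6-N6 has made half of its change by 52% of that stretch.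

And at which point of the stretch do the two bonds at H3 make their change? H3-C4 has made half of its change by 46% of that stretch. B3-H3 has made half of its change by 45% of that stretch.

I look at O5 and C4 once more. Once 96% of the stretch of the path in which the bonds change lies behind, the electronic energy at B3LYP-D3(BJ)/def2-SVP in the gas phase has come to 13.5 kcal/mol below the complex of the two partners; H6-O5 measures 0.97 Å (bond order 0.79), H3-C4 measures 1.11 Å (0.89), H6-N6 measures 1.86 Å (0.08), B3-H3 measures 2.00 Å (0.05).

I note: at 96% of that stretch the path is not yet at its end: the energy there lies 5.0 kcal/mol above the minimum at the product end of the path. The step comes out with a -18.5 kcal/mol reaction energy in electronic energy between the minima at the two ends of the path at B3LYP-D3(BJ)/def2-SVP in the gas phase.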